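`[CH2:1]=[N+:3]=[N-:7].CCN(C)[C:5]#[N:8]>>CCN(C)[C:5]1=[N:8][N:7]=[N:3][CH2:1]1`

`C[CH:1]=[N+:3]=[N-:7].CCN(C)[C:5]#[N:8]>>CCN(C)[C:5]1=[N:8][N:7]=[N:3][C@H:1]1C`

Read from left to right, both reactions drawn here are of one class: each is a 1,3-dipolar cycloaddition of a diazo compound to a cyano group.

Single change between the two: the methyl member has a methyl group in place of one of the two hydrogens that C1 carries in the hydrogen member. Everything else in the drawings is identical. The group sits directly on a reacting atom: C1 is one end of a new bond.

Left side, molecule by molecule. The hydrogen member starts from diazomethane, the methyl member from diazoethane. In each, C1 carries the diazo unit, with N3 in the middle holding the formal plus charge and N7 at the end holding the formal minus charge. The partner is the same cyanamide in both: C5 triple-bonded to N8, and also bonded to an amino nitrogen bearing one ethyl and one methyl group. Note to self: that amino methyl is not the group that varies.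

Two bonds form, C1-C5 and N7-N8. Nothing breaks as drawn: C1-N3 drops to a single bond, and C5-N8 goes from triple to double.

The products are five-membered rings, running C1, N3, N7, N8, C5 and back to C1, with the amino group still on C5. In the hydrogen member's product C1 is a ring methylene. In the methyl member's product C1 bears the methyl group and one hydrogen, a stereocentre drawn with one configuration.

Every barrier below is an electronic energy at B3LYP-D3(BJ)/def2-SVP; the geometries come from the gas phase for both media; the two barriers have the same kind of zero: the separated molecules; a gap is called only where it is larger than 1.0 kcal/mol.

In the gas phase the calculation gives 18.1 kcal/mol for the hydrogen member and 16.4 kcal/mol for the methyl member: the methyl member has the lower barrier, by 1.7 kcal/mol.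

In a conductor-like polarizable continuum model of acetonitrile one finds a barrier of 17.9 kcal/mol for the hydrogen member and of 16.8 kcal/mol for the methyl member; the gap is 1.1 kcal/mol, and the lower barrier is the methyl member's.

From the gas phase to the conductor-like model of acetonitrile the hydrogen member's barrier moves by -0.2 kcal/mol and the methyl member's by +0.4 kcal/mol; the methyl member's barrier less the hydrogen member's makes a gap of -1.7 kcal/mol before the change and of -1.1 kcal/mol after, a move of 0.6 kcal/mol.

For the 32 pairs counted in this class, which 31 reactions make up, the sizes of the moves have these medians: 0.9 kcal/mol for a barrier, 1.0 kcal/mol for a gap; for eight of ten gaps the move is 2.3 kcal/mol or less; the order that is called in the gas phase, in 23 pairs, stands in the conductor-like model of acetonitrile in 20, is turned round in none and is too close to call in 3; this pair is one of those counted.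

For a further pair of this class, the gap in the gas phase carries over to the conductor-like model of acetonitrile as it is, within 2.3 kcal/mol in eight cases of ten; a single barrier moves no further here than a gap: 0.9 kcal/mol in the median against 1.0 kcal/mol; the 2.3 kcal/mol comes from the spread of the gaps' moves and says nothing of the error of the continuum model.

This pair's own move of the gap, 0.6 kcal/mol, lies within the 2.3 kcal/mol that covers eight cases of ten; the pair's order holds: the methyl member has the lower barrier in the gas phase and in the conductor-like model of acetonitrile.

How often such an estimate holds was counted on some computed cases of the class; for further cases it may hold less often.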